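`OC(=O)c1[c:8]c(c(nc1-c1ccccc1)-c1ccccc1)OC[CH:5]=[CH2:6]`

How close do C8 and C5 come at the transition state of this ring closure, and what barrier does the closure face?

The step is `OC(=O)c1[c:8]c(c(nc1-c1ccccc1)-c1ccccc1)OC[CH:5]=[CH2:6]>>c1ccccc1-c1c(C(=O)O)[c:8]2[C@H:5](COc2c(n1)-c1ccccc1)[CH2:6]`. In kind, the step is an attack of an aryl radical on an allyl group that makes a five-membered ring.

Start with the drawn structures. The reactant is a pyridine ring with its unpaired electron on C8, a ring carbon. Which groups stand next to it? One neighbour of C8 bears the carboxylic acid group, and the other bears the allyloxy group. Two phenyl groups sit on the ring carbons on either side of the ring nitrogen. In the allyl chain, a methylene group joins the oxygen to C5, and C5 is double-bonded to the terminal carbon C6.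

Which bonds change? C5-C8 forms, and nothing breaks as drawn. C6-C5 becomes a single bond, and in the product C6 is a terminal methylene group carrying the unpaired electron.

Two questions now lie open. How far apart are C5 and C8 in the transition state, and what has happened there to the double bond? The optimised structure has a C5-C8 separation of 2.38 Å at the saddle, beside C6-C5 measuring 1.34 Å at the saddle. Against these stand C6-C5 measuring 1.32 Å at the start of the path and C6-C5 measuring 1.48 Å in the path's last minimum. The closed ring has a C5-C8 length of 1.53 Å at the path's end.

Now the energy. For this step, values are gas-phase free energy (298 K and 1 atm, low modes after Grimme), measured from the starting minimum. OrbMol v2 (a neural network potential) gave energies and structures. The calculation gives the closure a 1.6 kcal/mol barrier. And where does the product lie? The step has a reaction energy that comes to -32.8 kcal/mol between the two end minima. One starting conformer underlies the barrier. The potential imitates ωB97M-V with def2-TZVPD.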